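`C[C@:3]1(Cl)[CH:4]=[CH:8][O:1]1`

A methyl group and a chlorine atom sit on C3 in the reaction drawn as `C[C@:3]1(Cl)[CH:4]=[CH:8][O:1]1>>C/[C:3](Cl)=[CH:4]\[CH:8]=[O:1]`. C3 has four different neighbours as drawn: the methyl carbon, the chlorine atom, O1 and C4, and the drawing marks its configuration. C4 and C8 each carry one hydrogen. O1 is bonded to C3 and to C8.

The reactant holds a four-membered ring with one oxygen atom among its members. Read around the ring, the atoms run C3, C4, C8, O1 and back to C3. The product is an open chain: the methyl group and the chlorine atom remain on C3, and O1 ends the chain as a double-bonded oxygen on C8.

The step drawn here, read from left to right, is a four-electron ring opening of a 2H-oxete.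

All four ring bonds appear in the change. O1-C3 breaks, and the ring is gone. O1-C8 rises to a double bond. C4-C3 rises to a double bond. C8-C4 drops to a single bond. The bonds to the methyl group and the chlorine atom remain as drawn. The two structures fix these changes at the two ends of the path, and what lies between them is open.

Here, by bond order is meant the Wiberg bond order in the IAO basis. Energies are given in electronic energy at B3LYP-D3(BJ)/def2-SVP in the gas phase, unless something else is named, and a barrier is counted from the minimum at the reactant end of the path.

Take O1-C3 in the ring: at 3% of the stretch of the path in which the bonds change the electronic energy at B3LYP-D3(BJ)/def2-SVP in the gas phase is 7.1 kcal/mol above the minimum at the reactant end of the path, with O1-C3 at 1.58 Å (bond order 0.84).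

How many stages does the path have? The path runs in one stage.

Where does the transition state lie? The transition state lies at 60% of the stretch of the path in which the bonds change. Judged by how far the bond changes have come, the transition state is central.

How high does the path go at that point? The calculation finds a barrier of 20.2 kcal/mol in electronic energy above the minimum at the reactant end of the path at B3LYP-D3(BJ)/def2-SVP in the gas phase. Beside it stands a barrier of 24.5 kcal/mol in electronic energy above the minimum at the reactant end of the path at ωB97M-V/def2-TZVP//B3LYP-D3(BJ)/def2-SVP in the gas phase.

How far along the stretch does O1-C3 reach the middle of its change? O1-C3 is half changed at 57% of the stretch of the path in which the bonds change.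

Back to O1-C3 once more, now with C3 and O1 drawn apart: at 97% of the stretch of the path in which the bonds change the electronic energy at B3LYP-D3(BJ)/def2-SVP in the gas phase is 11.8 kcal/mol above the minimum at the reactant end of the path, with O1-C3 at 2.28 Å (bond order 0.13).

The point at 97% of that stretch is not the path's end: its energy stands 41.3 kcal/mol above the minimum at the product end of the path. The step has a reaction energy of -29.5 kcal/mol in electronic energy between the minima at the two ends of the path at B3LYP-D3(BJ)/def2-SVP in the gas phase.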